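`CCC/[N:8]=[CH:7]/[N:6](C)[C:9](C)=O`

Start with what sits at the reacting atoms. N8 carries a propyl chain and is double-bonded to C7; C7 carries one hydrogen and its two nitrogens; N6 carries a methyl group and an acetyl group, and the carbonyl carbon of that acetyl group is C9, which also holds its oxygen and a methyl group of its own. The step as drawn is `CCC/[N:8]=[CH:7]/[N:6](C)[C:9](C)=O>>CCC[N:8](/[CH:7]=[N:6]/C)[C:9](C)=O`. The step drawn here, read from left to right, is a 1,3-shift of an acyl group between the two nitrogens of an amidine.

Neither molecule has a ring, neither structure carries a formal charge, and the two are isomers: one molecule goes in, one comes out, and no atom is gained or lost. In the reactant N6 has three single bonds, to its methyl group, to C7 and to C9, while N8 has two neighbours, the propyl chain and C7. Four atoms take part in the bond changes: C9, N6, C7 and N8. Two bonds are made or lost outright: C9-N8 forms and C9-N6 breaks. The other two changes lie inside the amidine unit: N6-C7 rises to a double bond and C7-N8 drops to a single bond. The propyl chain stays on N8, the methyl group stays on N6, and C7 keeps its hydrogen. The acetyl group stays whole, with its oxygen and methyl group on C9. In the product the new link is C9-N8: N8 now bears the propyl chain, the acetyl group and a single bond to C7, and N6 bears its methyl group and a double bond to C7.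

Electronic energies in the gas phase, barriers from the reactant at its lowest located minimum; both levels on geometries from B3LYP-D3(BJ)/def2-SVP. From B3LYP-D3(BJ)/def2-SVP to ωB97M-V/def2-TZVP this step's barrier goes from 39.5 kcal/mol to 40.3 kcal/mol: by +0.8 kcal/mol. For that change the class's median is +1.3 kcal/mol over 68 steps computed alike; eight of ten lie between +0.6 kcal/mol and +2.0 kcal/mol; this step lies inside that span. Add the class's median to a barrier at B3LYP-D3(BJ)/def2-SVP: in eight of ten or more of these steps the sum lay within 0.7 kcal/mol of the barrier at ωB97M-V/def2-TZVP; on a next step of the class allow for as much. On this step itself 39.5 kcal/mol with the median added gives 40.8 kcal/mol, 0.5 kcal/mol from the 40.3 kcal/mol at ωB97M-V/def2-TZVP: within that allowance; with nothing added the two barriers lie 0.8 kcal/mol apart; this step is one of the 68 steps counted.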